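`COC(=O)[c:8]1nc[cH:9][n:6][n:4]1.Cl[C:5]#[CH:7]`

The bonds to be made and broken, C8-C7, C9-C5, C8-N4 and N6-C9, are read from the reaction as drawn: `COC(=O)[c:8]1nc[cH:9][n:6][n:4]1.Cl[C:5]#[CH:7]>>COC(=O)[c:8]1nc[cH:9][c:5](Cl)[cH:7]1.[N:6]#[N:4]`. As drawn, from left to right, this step is a Diels-Alder reaction of a triazine or pyridazine with an alkyne in which dinitrogen leaves in the same kinetic step. From the saddle point the path followed at this level leads down to the aromatic ring and dinitrogen and passes the bicyclic adduct's geometry without stopping at a minimum.

One reactant is a six-membered ring of three nitrogen and three carbon atoms, a triazine carrying a methyl ester group. The other is chloroacetylene, whose triple bond joins C5, the carbon bearing chlorine, to C7, the carbon bearing hydrogen. In the triazine, C8 bears the ester group and is bonded to N4 and to the unlabelled ring nitrogen. C9 bears hydrogen and is bonded to N6, and N4 and N6 are direct ring neighbours. On the product side, C8-C7 and C9-C5 are new bonds, while C8-N4 and N6-C9 are lost. Two molecules stand there. One is dinitrogen, made of N4 and N6 with a triple bond between them. The other is a pyridine, a six-membered ring with one nitrogen atom, in which the ring runs from C8 through C7 and C5 to C9. The chlorine on C5 and the ester group on C8 stand on either side of C7.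

The energies are electronic, in the gas phase; the two levels differ in how the energy is computed, not in the structures: the geometries are those of B3LYP-D3(BJ)/def2-SVP; by reaction energy is meant the difference between the separate, relaxed molecules of the two sides. The reaction energy of this step is -109.4 kcal/mol at B3LYP/def2-SVP, -112.0 kcal/mol at B3LYP-D3(BJ)/def2-SVP; that is a shift of -2.6 kcal/mol. In this class, with 156 steps counted, shifts run from -5.6 kcal/mol to -2.8 kcal/mol in eight cases of ten, with a median of -3.9 kcal/mol; this step is among those counted and lies over that span. For a further step of this class, its reaction energy at B3LYP/def2-SVP less 3.9 kcal/mol stands for the one at B3LYP-D3(BJ)/def2-SVP, usually to within 1.7 kcal/mol, as far as that span reaches from the median; it is the shift's spread that the margin measures: how near either level comes to the true value is another matter. This step by the rule: -109.4 kcal/mol less 3.9 kcal/mol comes to -113.3 kcal/mol; the value computed at B3LYP-D3(BJ)/def2-SVP is -112.0 kcal/mol, 1.3 kcal/mol away, inside the margin; since the margin is the span's longer side, a step beyond the end nearer the median can still lie inside it.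

How often such an estimate holds was counted on some computed cases of the class; for further cases it may hold less often.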